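I read the bonds off the drawing: `O=C1c2c(c(c(n2C)C)[CH:2]=[O:9])C(C(OC)=C1)=O.Cc1c(N2N=C3N(CCC3)[C:8]2)c(C)cc(c1)C.CO>>Cc1cc(c(-[n+]2[c:8]([C@H:2]([O-:9])c3c(C)n(c4C(=O)C=C(OC)C(c34)=O)C)n3CCCc3n2)c(C)c1)C.CO`. C2-C8 forms. C2-O9 falls to a single bond. As drawn, the step is an addition of an N-heterocyclic carbene to an aldehyde, with methanol beside the oxygen.

Now the neighbours of C2. It is the aldehyde carbon. It carries one hydrogen and O9, and it hangs on a ring carbon. That ring has five atoms, one of them a methylated nitrogen. The ring carbon beside the aldehyde group bears a methyl group. The same ring is fused to a six-membered ring with two ketone groups and a methoxy group.

Now C8. It sits in the mesityltriazolylidene and has two nitrogen neighbours. One bears the mesityl group. The other belongs to a second ring as well.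

I look at the product as drawn. O9 carries a negative charge. The nitrogen with the mesityl group carries a positive charge. C2 now holds four different groups. The methanol stands unchanged on both sides.

So I have my questions. How close are C2 and C8 in the transition structure? How much double-bond character does C2-O9 keep there? How high is the barrier? Where does the step finish in energy?

I take the geometry and the bonding together. Wiberg bond orders were computed with GFN2-xTB. The saddle point has a C2-C8 length of 2.13 Å at the saddle point and a C2-C8 bond order of 0.34. The aldehyde bond there shows a C2-O9 bond order of 1.56. The finished bond has a C2-C8 separation of 1.54 Å at the path's end.

Now I turn to the energy. The measure is gas-phase electronic energy, from the reactant-side minimum; at the start of the path the molecules lie together as one complex. The origin of the energies and coordinates is a neural network potential named OrbMol v2. The potential was fitted to ωB97M-V with def2-TZVPD. Every electronic energy holds a correction from a small network taught on like steps at the potential's target DFT level. The calculation puts this step at a 4.2 kcal/mol barrier. For the step as a whole I get a -7.1 kcal/mol reaction energy, between the minima at either end, where the products remain together as one complex. The start is one located arrangement of the partners, in one conformer, which need not be the lowest. The drawing leaves out a hydrogen bond from a hydroxyl hydrogen of the methanol to O9, present at all three points.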